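Notes for later, starting at the reactant end of the path, where there are two separate molecules. The reaction as drawn: `FC(F)[C:5]#[N+:7][S-:9].COC(=O)[C:2](SC)=[CH2:3]>>COC(=O)[C@:2]1(SC)[S:9][N:7]=[C:5](C(F)F)[CH2:3]1`. On the left is a chain of three heavy atoms, C5, N7 and S9. C5-N7 is drawn as a triple bond, N7 has a formal plus, and S9 has a formal minus and one bond, to N7. C5 carries the difluoromethyl group. On the right is a carbon-carbon double bond, C3-C2. C3 is a bare methylene end, and C2 carries both the methylsulfanyl group and the methyl ester group.

The step drawn here, read from left to right, is a 1,3-dipolar cycloaddition of a nitrile sulfide to an alkene.

Now the bonds, read off the drawing. The two ends of the chain each find a partner: C3 pairs with C5, and C2 pairs with S9. Two bonds form, C5-C3 and S9-C2. C3-C2 drops to a single bond. C5-N7 ends as a double bond, and N7 keeps its single bond to S9, now with no formal charges on either atom. The drawn product holds a ring of five members. Going round it: S9, N7, C5, C3, C2. C2 keeps its methylsulfanyl and ester groups, and C5 keeps the difluoromethyl group.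

Two things stay open. Where on the path does the transition state lie, and how high is it? And do C5-C3 and S9-C2 change together, or one after the other?

What follows is electronic energy at B3LYP-D3(BJ)/def2-SVP in the gas phase wherever nothing else is named, with each barrier counted from the complex of the two partners. By bond order is meant the Wiberg bond order in the IAO basis, by charge the IAO charge.

There are two contacts to look at in the molecule: C5 with C3, and S9 with C2. At 1% of the stretch of the path in which the bonds change the electronic energy at B3LYP-D3(BJ)/def2-SVP in the gas phase is 1.6 kcal/mol above the complex of the two partners, with C5-C3 at 2.56 Å (bond order 0.08), S9-C2 at 3.47 Å (0.04).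

Next, the top of the climb. The transition state comes at 14% of the stretch of the path in which the bonds change. Judged by how far the bond changes have come, the transition state is early. The climb itself comes out as a 2.5 kcal/mol barrier in electronic energy above the complex of the two partners at B3LYP-D3(BJ)/def2-SVP in the gas phase. Beside it stands a 6.6 kcal/mol barrier in electronic energy above the complex of the two partners at ωB97M-V/def2-TZVP//B3LYP-D3(BJ)/def2-SVP in the gas phase.

Does anything stand between the two ends of the path, an intermediate for instance? The path runs in one stage.

Now the second question, the two new bonds. Along the path C5-C3 changes before S9-C2. Where does each one pass the midpoint of its change? C5-C3 reaches half of its change at 25% of the stretch of the path in which the bonds change. S9-C2 reaches half of its change at 64% of that stretch.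

Then the same two contacts once more, this time at the far edge of the stretch. At 100% of the stretch of the path in which the bonds change the electronic energy at B3LYP-D3(BJ)/def2-SVP in the gas phase is 37.9 kcal/mol below the complex of the two partners, with C5-C3 at 1.51 Å (bond order 0.99), S9-C2 at 2.00 Å (0.83). The point at 100% of that stretch is not the path's end: its energy stands 5.0 kcal/mol above the minimum at the product end of the path. The calculation gives the step a reaction energy of -42.9 kcal/mol in electronic energy between the minima at the two ends of the path at B3LYP-D3(BJ)/def2-SVP in the gas phase. For steps of this kind the more reliable ωB97M-V/def2-TZVP puts the reaction energy about 10 kcal/mol lower than B3LYP-D3(BJ)/def2-SVP does, which would make it about -53 kcal/mol for this step.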